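Chlorine sits on two of the reacting carbons in `Cl/[C:1]([CH:8]=[CH2:5])=[CH:6]\CCC/[CH:4]=[CH:7]/Cl>>Cl[C:1]1=[CH:8][CH2:5][C@H:7](Cl)[C@H:4]2CCC[C@H:6]12`: on C1, which is double-bonded to C6 and singly bonded to C8, and on C7, which is double-bonded to C4. C5 is a bare methylene end, double-bonded to C8. A chain of three methylene groups joins C6 to C4. Two new bonds form, C5-C7 and C6-C4. In the same step C8-C1 rises to a double bond, while C5-C8, C1-C6 and C7-C4 each drop to a single bond. The product has a six-membered ring fused to a five-membered ring, and both chlorines stay in place.

The step drawn here, read from left to right, is an intramolecular Diels-Alder reaction.

How high should the climb be? The saddle point in question has a trans ring fusion. The forecaster judged the pairing to be poorly polarized. It reasoned that neither chlorine would do much for the reactivity. The forecaster expected a starting value near that of an unactivated hydrocarbon parent. It thought the tether would help by holding the partners together. It also thought the trans arrangement would cost more than the cis one, so it expected a barrier a little above the parent value.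

How much energy should the step release? The forecaster reasoned that two pi bonds would become two sigma bonds. It expected a net release, trimmed somewhat by the trans-fused skeleton.

Which number belongs to this saddle point depends on what is quoted. For all that comes next, unless the sentence names something else, read every energy as electronic energy at ωB97M-V/def2-TZVP on geometries from B3LYP-D3(BJ)/def2-SVP in the gas phase and every barrier as measured from the reactant at its lowest located minimum. The calculation gives a barrier that comes to 30.2 kcal/mol above the reactant at its lowest located minimum, in electronic energy at ωB97M-V/def2-TZVP//B3LYP-D3(BJ)/def2-SVP in the gas phase. The blind forecast of 29.0 kcal/mol for the barrier in electronic energy above the reactant at its lowest located minimum at ωB97M-V/def2-TZVP//B3LYP-D3(BJ)/def2-SVP in the gas phase lies 1.2 kcal/mol under the calculated value and counts as a hit.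

What does the kind of energy do to that figure? Zero-point energy comes in at this stage, and the saddle point stands at a barrier that comes to 30.6 kcal/mol above the reactant at its lowest located minimum, in electronic energy with zero-point energy at ωB97M-V/def2-TZVP//B3LYP-D3(BJ)/def2-SVP in the gas phase. The enthalpy of activation is the difference in enthalpy between the saddle point and the reactant. For this quantity the climb comes out as a barrier that comes to 29.5 kcal/mol above the reactant at its lowest located minimum, in enthalpy at ωB97M-V/def2-TZVP//B3LYP-D3(BJ)/def2-SVP in the gas phase. The next kind brings a barrier that comes to 33.0 kcal/mol above the reactant at its lowest located minimum, in free energy (harmonic, 1 atm) at ωB97M-V/def2-TZVP//B3LYP-D3(BJ)/def2-SVP in the gas phase. A separate treatment of the low modes brings a barrier that comes to 32.1 kcal/mol above the reactant at its lowest located minimum, in free energy (low modes after Grimme, 1 atm) at ωB97M-V/def2-TZVP//B3LYP-D3(BJ)/def2-SVP in the gas phase. The change of standard state leaves a barrier that comes to 32.1 kcal/mol above the reactant at its lowest located minimum, in free energy (low modes after Grimme, 1 M) at ωB97M-V/def2-TZVP//B3LYP-D3(BJ)/def2-SVP in the gas phase.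

What do other levels make of the same structures? Keeping the structures of the saddle point and of the minima on both sides as B3LYP-D3(BJ)/def2-SVP gave them, the barrier in electronic energy above the reactant at its lowest located minimum in the gas phase is 27.0 kcal/mol at B3LYP-D3(BJ)/def2-SVP, 30.1 kcal/mol at B3LYP/6-31G(d), 24.5 kcal/mol at PBE0-D3(BJ)/def2-SVP, 30.8 kcal/mol at ωB97X-D/6-311+G(d,p) and 30.2 kcal/mol at ωB97M-V/def2-TZVP.

The medium is the last thing to vary. Going from the gas phase to the SMD (solvation model based on density) continuum model of acetonitrile at B3LYP-D3(BJ)/def2-SVP, in electronic energy, moves the barrier, counted from the reactant at its lowest located minimum, by 1.0 kcal/mol: the two values count as about the same.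

Where does the step lead? The path closes with a -40.4 kcal/mol reaction energy between the minima at the two ends of the path, in electronic energy at ωB97M-V/def2-TZVP//B3LYP-D3(BJ)/def2-SVP in the gas phase. The blind forecast of -36.0 kcal/mol for the reaction energy in electronic energy between the reactant and the product, each at its lowest located minimum at ωB97M-V/def2-TZVP//B3LYP-D3(BJ)/def2-SVP in the gas phase lies 3.0 kcal/mol over the calculated value.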